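`C=CC[N+:9](=[CH2:6])[O-:8].CC(=O)[C:3](C)=[CH2:5]`

The forecaster thought first of C3 on seeing the step `C=CC[N+:9](=[CH2:6])[O-:8].CC(=O)[C:3](C)=[CH2:5]>>C=CC[N:9]1[CH2:6][C@:3](C)(C(C)=O)[CH2:5][O:8]1`, a carbon that would become quaternary. As drawn, from left to right, this step is a 1,3-dipolar cycloaddition of a nitrone to an alkene. Partner A is `C=CC[N+:9](=[CH2:6])[O-:8]`, which bears C6, O8 and N9, and partner B is `[CH2:5]=[C:3](C)C(C)=O`, which bears C3 and C5.

Read off the drawing, C6 carries two hydrogens and N9 carries an allyl group. C3 carries a methyl group and an acetyl group, and C5 is a terminal methylene. The new bonds are C6-C3 and O8-C5, and they close a five-membered ring of C3, C5, O8, N9 and C6. C3-C5 and C6-N9 each drop to a single bond.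

The forecaster reasoned that the small carbon end of the dipole would have to reach the alkene carbon with two substituents. It expected C6-C3 to be the harder bond to make, since that carbon would end up quaternary. The forecaster pictured C5 as an open terminal carbon that should be easy to reach. It argued that the ketone would pull electron density from C5. It reasoned that the oxygen end of the dipole should then engage C5 readily, and that this would push the two bonds further apart in length. The forecaster concluded that C6-C3 should be noticeably longer than O8-C5 at the transition state.

The forecaster assumed that the main cost of the barrier would be the loss of translational and rotational entropy, along with the distortion of both partners toward pyramidal geometries. It thought that forming a fully substituted carbon and twisting the nitrone out of planarity would add to that cost. It concluded that the barrier should sit somewhat above what a simple terminal alkene would demand. The forecaster pictured both forming bonds as still long at the saddle point. It expected a central transition state, since the reorganisation should have reached the middle of its course.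

The calculation can now be followed outward from the geometry of the saddle point. The reacting atoms form a ring of five atoms at the transition state, which is exo and has the acetyl carbonyl group s-trans to the reacting C3-C5 double bond. The optimised structure has a single imaginary frequency of 402i cm-1, and along the path the bonds change in one stage. In that mode, C6-C3 makes up 59% of the stretching of the two forming bonds in the imaginary mode, and O8-C5 makes up 41% of the stretching of the two forming bonds in the imaginary mode.

The two distances between the partners are the next question. The saddle point has a C6-C3 distance of 2.20 Å at the transition state. The forecast of 2.32 Å for C6-C3 came out 0.12 Å too long, which counts as a hit. At the other new bond the same structure has an O8-C5 distance of 1.98 Å. The forecast of 2.05 Å for O8-C5 came out 0.07 Å too long, which counts as a hit. The finished ring has a C6-C3 distance of 1.57 Å at the product end of the path and an O8-C5 distance of 1.42 Å.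

What does the climb to this geometry cost? Unless something else is named, an energy here is a free energy (low modes after Grimme, 1 atm) at ωB97M-V/def2-TZVP on geometries from B3LYP-D3(BJ)/def2-SVP in the gas phase and a barrier is counted from the separated molecules. For this step the calculation gives a 26.6 kcal/mol barrier at ωB97M-V/def2-TZVP//B3LYP-D3(BJ)/def2-SVP in the gas phase, in free energy (low modes after Grimme, 1 atm), above the separated molecules. The blind forecast of 25.5 kcal/mol for the barrier in free energy (low modes after Grimme, 1 atm) above the separated molecules at ωB97M-V/def2-TZVP//B3LYP-D3(BJ)/def2-SVP in the gas phase came out 1.1 kcal/mol too low, which counts as a hit. Closing the ring comes with a reaction energy of -12.0 kcal/mol at ωB97M-V/def2-TZVP//B3LYP-D3(BJ)/def2-SVP in the gas phase, in free energy (low modes after Grimme, 1 atm), between the separate, relaxed molecules of the two sides.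

The frontier orbitals of the separate molecules come next. The calculation places the HOMO of partner A at -6.2 eV at B3LYP-D3(BJ)/def2-SVP and the LUMO of partner A at -0.8 eV at B3LYP-D3(BJ)/def2-SVP. On the alkene side it places the HOMO of partner B at -6.9 eV at B3LYP-D3(BJ)/def2-SVP and the LUMO of partner B at -1.6 eV at B3LYP-D3(BJ)/def2-SVP. The gap from the HOMO of partner A to the LUMO of partner B at B3LYP-D3(BJ)/def2-SVP, 4.6 eV, is smaller than the gap from the HOMO of partner B to the LUMO of partner A at B3LYP-D3(BJ)/def2-SVP, 6.1 eV.

How far have the bonds moved at the saddle point? By bond order is meant the Wiberg bond order in the IAO basis, by charge the IAO charge, at B3LYP-D3(BJ)/def2-SVP. The forming bonds stand at C6-C3 with a bond order of 0.37 at the transition state and O8-C5 with a bond order of 0.44. Inside the two partners the same structure shows C6-N9 with a bond order of 1.38, C3-C5 with a bond order of 1.40 and N9-O8 with a bond order of 1.18. The bond order of O8-C5 at the transition state, 0.44, is larger than that of C6-C3, 0.37. As for charge between the molecules, partner A has given up 0.05 e of charge at the transition state, and partner B has taken up 0.05 e of charge at the transition state. Progress along each forming bond can also be stated directly. C6-C3 has covered 39% of the way to its product bond order at the transition state, and O8-C5 has covered 46% of the way to its product bond order. The calculation assigns a synchronicity of 0.92 at the transition state. The two forming bonds have made 42% of their change in bond order on average at the transition state. The blind forecast that the transition state would be central holds: the saddle point is central.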